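Which groups sit on the atoms that react in `C[C@H:9]1[CH:1]=[C:6](c2cccc(Cl)c2)[CH2:4][N:5]=[N:8]1>>C/[CH:9]=[CH:1]/[C:6](c1cccc(Cl)c1)=[CH2:4].[N:5]#[N:8]`? C9 carries a methyl group and one hydrogen, and it is the one stereocentre of the reactant. Its neighbour C1 carries one hydrogen. C6 carries a meta-chlorophenyl group, and C4 is a methylene carbon with two hydrogens. N5 and N8 carry no substituent.

As drawn, from left to right, this step is a retro-Diels-Alder loss of dinitrogen from a 3,6-dihydropyridazine to a diene.

How is the reactant built? It is a six-membered ring of C9, C1, C6, C4, N5 and N8, with two double bonds as drawn: C1-C6 between two carbons and N5-N8 between the two nitrogens. The nitrogens stand side by side in the ring, N8 bonded to C9 and N5 bonded to C4. The two carbons that carry the nitrogens are linked through C1 and C6 on the other side of the ring.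

Which bonds change? Two bonds break, C9-N8 and C4-N5, and no new sigma bond forms as drawn. The ring opens at these two places, and one molecule becomes two. In the same step, N5-N8 rises to a triple bond, C9-C1 and C6-C4 each rise to a double bond, and C1-C6 drops to a single bond.

What is new in the products? The two nitrogens leave as dinitrogen, `N#N`. The carbon chain remains as the open diene `[CH2:4]=[C:6](/[CH:1]=[CH:9]/C)c1cccc(Cl)c1`, with a terminal methylene at C4 and the methyl group on C9, whose double bond is drawn trans. C9 is a stereocentre no longer.

On geometries from B3LYP-D3(BJ)/def2-SVP throughout: electronic energies in the gas phase, with barriers from the reactant at its lowest located minimum. 11.1 kcal/mol at M06-2X/def2-TZVP, 12.3 kcal/mol at ωB97M-V/def2-TZVP: this step's barrier moves by +1.2 kcal/mol between the two. Its class, 326 steps computed alike, has a median of +1.1 kcal/mol for that change, with eight of ten from +0.9 kcal/mol to +1.5 kcal/mol: this step lies inside that span. The barrier at M06-2X/def2-TZVP with the class's median added came within 0.4 kcal/mol of the barrier at ωB97M-V/def2-TZVP in eight of ten or more of these steps: allow for as much on a next step of the class. Tried on this step: 12.2 kcal/mol expected, 12.3 kcal/mol found at ωB97M-V/def2-TZVP: off by 0.1 kcal/mol, inside the allowance.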